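`C/[N:3]=[N+:2](\C)[N-:8]C(=O)C(F)(F)F.C[CH:1]=[CH2:9]>>C[N:3]1[N:2](C)[N:8](C(=O)C(F)(F)F)[CH2:9][C@H:1]1C`

`C/[N:3]=[N+:2](\C)[N-:8]C(=O)C(F)(F)F.C[Se][CH:1]=[CH2:9]>>C[Se][C@H:1]1[N:3](C)[N:2](C)[N:8](C(=O)C(F)(F)F)[CH2:9]1`

Read from left to right, both reactions drawn here are of one class: each is a 1,3-dipolar cycloaddition of an azimine to an alkene.

One thing differs between the two drawings: the group on C1 of the alkene. It is a methyl group in the methyl member and a methylseleno group, with selenium bonded to C1 and carrying a methyl, in the methylseleno member. The alkene of the methyl member is propene; that of the methylseleno member is methyl vinyl selenide. In each, C1 is the substituted alkene carbon, bearing one hydrogen, and C9 is the methylene end.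

The azimine is the same molecule in both members, an open chain of three nitrogens. N3 carries a methyl group and is double-bonded to N2, the middle atom, which carries a methyl group and the formal plus charge. N8, the other end of the chain, carries the formal minus charge and a trifluoroacetyl group.

The same bonds change in both members. N3-C1 forms and N8-C9 forms. N3-N2 drops to a single bond, and C1-C9 drops to a single bond. The changed group stands directly on a reacting atom: C1 is one end of the new N3-C1 bond.

Each product is a saturated five-membered ring of three nitrogens in a row and two carbons, with no formal charges left. C1 is now a ring carbon and a stereocentre, and it still carries the group that marks its member.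

At 1.0 kcal/mol or less a gap counts as too close to call; the barriers are given at B3LYP-D3(BJ)/def2-SVP, in the gas phase, all of them; one set of geometries, from B3LYP-D3(BJ)/def2-SVP, serves both kinds of energy, and the harmonic frequencies come from there too; the zero of both barriers is the separated molecules; a free energy here means 298.15 K and an ideal gas at 1 atm for every molecule; the free energy, unlike the electronic energy, counts that two separate molecules give up free motion to reach one saddle point.

In electronic energy the barrier is 6.2 kcal/mol for the methyl member and 4.6 kcal/mol for the methylseleno member; between the two lies a gap of 1.6 kcal/mol, the methylseleno member being the lower.

In free energy one finds a barrier of 22.0 kcal/mol for the methyl member and of 20.7 kcal/mol for the methylseleno member: the two lie 1.3 kcal/mol apart, and the methylseleno member has the lower barrier.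

The change from electronic energy to free energy moves the methyl member's barrier by +15.8 kcal/mol and the methylseleno member's by +16.1 kcal/mol; with its sign, as the methylseleno member's barrier less the methyl member's, the gap reads -1.6 kcal/mol and then -1.3 kcal/mol: a move of 0.3 kcal/mol.

With 192 pairs of 165 reactions of this class counted, a single barrier moves by a median of 15.6 kcal/mol, the gap of a pair by a median of 0.5 kcal/mol, signs left aside; eight of ten gaps stay within 0.9 kcal/mol; where the gap is called in electronic energy, in 120 pairs, the order holds in free energy in 101, turns in none and is too close to call in 19; this pair is among those counted.

When a further pair of the class is taken up, the gap in free energy is usually found within 0.9 kcal/mol of the gap in electronic energy; the barriers themselves move at least twice as far: 15.6 kcal/mol in the median against 0.5 kcal/mol; how true the harmonic treatment is lies outside these numbers.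

The gap of this pair moves by 0.3 kcal/mol, which lies within the 0.9 kcal/mol that covers eight cases of ten; the pair's order holds: the methylseleno member has the lower barrier in electronic energy and in free energy.

How often such an estimate holds was counted on some computed cases of the class; for further cases it may hold less often.

Each member's transition state is the endo one; the exo paths are not compared here. With the geometries unchanged, a better level, ωB97M-V/def2-TZVP, gives electronic barriers of 15.0 kcal/mol for the methyl member and 13.8 kcal/mol for the methylseleno member.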